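`CCC(=O)[C@H:2]1[CH2:8][C:9](C(F)(F)F)=[N:3]1>>CCC(=O)/[CH:2]=[N:3]/[C:9](C(F)(F)F)=[CH2:8]`

`Fc1cc(F)cc([C@@H:2]2[CH2:8][C:9](C(F)(F)F)=[N:3]2)c1>>Fc1cc(F)cc(/[CH:2]=[N:3]/[C:9](C(F)(F)F)=[CH2:8])c1`

The pair shown is made of two reactions of a single class: from left to right as drawn, a four-electron ring opening of a 1-azetine each time.

One change separates the two reactions: C2 carries a propanoyl group in the propanoyl member and a 3,5-difluorophenyl group in the 3,5-difluorophenyl member. The rest of the drawing is the same in both members, and one account of the bonds serves for both.

Left-hand side of each: a four-membered ring of one nitrogen and three carbons. Going round it, the atoms are C2, C8, C9 and N3, with N3 joined back to C2; C8 is a methylene carbon, and the ring's double bond lies between C9 and N3. Right-hand side of each: an open chain, atoms in the order C2, N3, C9, C8, with C8 as its methylene end.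

Reading across, C8-C2 breaks and the ring is gone. N3-C2 rises to a double bond. C8-C9 rises to a double bond. C9-N3 drops to a single bond.

The changed group sits directly on C2 on both sides, on an atom whose bonds change. On the left-hand side C2 is the ring carbon between C8 and N3; on the right-hand side it is the chain end, double-bonded to N3. In the propanoyl member the atom bonded to C2 is the carbonyl carbon. In the 3,5-difluorophenyl member it is a carbon of the phenyl ring, and the two fluorines stand further off, on ring carbons two ring bonds from that carbon.

The four numbers rest on the structures optimised at B3LYP-D3(BJ)/def2-SVP, on which the harmonic frequencies are computed at the same level; lower means further towards the negative; at 1.0 kcal/mol or less apart, two reaction energies are too close to call; one definition serves both members: right-hand side less left-hand side, taken between the reactant and the product, each at its lowest located minimum; the four reaction energies are computed at B3LYP-D3(BJ)/def2-SVP for the gas phase; each free energy is that of ideal gases at 1 atm and 298.15 K. In electronic energy the reaction energy of the propanoyl member is -10.0 kcal/mol and that of the 3,5-difluorophenyl member -14.4 kcal/mol; the difference comes to 4.4 kcal/mol, and the lower value belongs to the 3,5-difluorophenyl member. The propanoyl member has a reaction energy of -10.4 kcal/mol in free energy, the 3,5-difluorophenyl member one of -14.5 kcal/mol: a difference of 4.1 kcal/mol, and the 3,5-difluorophenyl member lies lower. Run the 3,5-difluorophenyl member's reaction forwards and the propanoyl member's backwards, on paper: the energy of that exchange is the 3,5-difluorophenyl member's reaction energy less the propanoyl member's. Between electronic energy and free energy the shifts in reaction energy are -0.4 kcal/mol for the propanoyl member, -0.1 kcal/mol for the 3,5-difluorophenyl member: the difference goes from -4.4 kcal/mol to -4.1 kcal/mol, a change of 0.3 kcal/mol. For 313 pairs from 264 reactions of the class, the median sizes are 1.5 kcal/mol for the shift of a reaction energy and 0.4 kcal/mol for the change of a difference; in eight pairs out of ten the change stays at 1.0 kcal/mol or less; a lower member can be named in electronic energy in 232 pairs: in free energy the same member is lower in 198, the other in none, and the call is too close in 34; this pair was itself counted. Looking ahead to the next pair of this class, the difference in electronic energy is kept as the estimate in free energy, with 1.0 kcal/mol either way covering eight cases out of ten; the lower member stays the lower in 198 of 232 pairs that can be ranked; one reaction energy alone shifts by 1.5 kcal/mol in the median, at least double the 0.4 kcal/mol of a difference; what is measured is the change of the kind of energy, not the error of the harmonic treatment. The rule, applied to this pair, misses by 0.3 kcal/mol, within the 1.0 kcal/mol allowed; in electronic energy as in free energy, the lower reaction energy belongs to the 3,5-difluorophenyl member.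

How often such an estimate holds was counted on some computed cases of the class; for further cases it may hold less often.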